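I start at the reactant end of the path, with every bond as drawn. Here is the step: `C[C:7]1=[C:9](c2ccccc2F)[CH2:5][N:4]=[N:6][CH2:2]1>>C[C:7]([C:9](c1ccccc1F)=[CH2:5])=[CH2:2].[N:4]#[N:6]`. As drawn, from left to right, this step is a retro-Diels-Alder loss of dinitrogen from a 3,6-dihydropyridazine to a diene.

I read the reactant atom by atom. It holds one ring of six atoms, four carbons and two nitrogens. I walk round that ring. C7 and C9 share the ring's carbon-carbon double bond. C7 carries the methyl group. C9 carries the ortho-fluorophenyl group. C9 is joined to C5, C5 to N4, N4 to N6 by a double bond, N6 to C2, and C2 back to C7. C5 and C2 each carry two hydrogens. They are the two ring carbons bonded to nitrogen.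

Now the other side of the arrow. I see a diene and dinitrogen. In the diene, C5 is a methylene end on C9 and C2 is a methylene end on C7. The four-carbon chain C5, C9, C7, C2 stays connected. Two bonds must break: C5-N4 and C2-N6. C5-C9 rises to a double bond. C7-C2 rises to a double bond. C9-C7 drops to a single bond. N6-N4 is a double bond in the ring and a triple bond in dinitrogen. The methyl group stays on C7 and the ortho-fluorophenyl group stays on C9.

That is all I can read from the drawings. I write down what is open. Where on the path does the transition state lie? How high is the climb? Does the path run in one stage or in more? How long are C5-N4 and C2-N6 at the top?

I settle the conventions now. For the energies, barriers are counted from the minimum at the reactant end of the path; unless something else is named they are given in electronic energy, in the gas phase, at B3LYP-D3(BJ)/def2-SVP. For the bonds, the bond orders are of Wiberg's kind, in the IAO basis and the charges are IAO charges.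

I fix my eyes on the two carbon-nitrogen bonds of the ring, the pair that must break. 1% into the stretch of the path in which the bonds change, the electronic energy at B3LYP-D3(BJ)/def2-SVP in the gas phase stands at 2.9 kcal/mol above the minimum at the reactant end of the path; C5-N4 is 1.54 Å long (bond order 0.92), C2-N6 is 1.57 Å long (0.90).

I note those two lengths and move on to the top of the climb. Where is it? The transition state lies at 29% of the stretch of the path in which the bonds change. I take that place as settled and ask how it stands among the bond changes. Judged by how far the bond changes have come, the transition state is early.

Next comes the height. How much does the step have to pass? The saddle point stands at a barrier in electronic energy above the minimum at the reactant end of the path at B3LYP-D3(BJ)/def2-SVP in the gas phase that comes to 11.6 kcal/mol. Beside it I place a barrier in electronic energy above the minimum at the reactant end of the path at ωB97M-V/def2-TZVP//B3LYP-D3(BJ)/def2-SVP in the gas phase that comes to 14.7 kcal/mol.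

How many stages does the path have? The path runs in one stage.

Now I return to the two carbon-nitrogen bonds and read them at that same saddle point. 29% into the stretch of the path in which the bonds change, the electronic energy at B3LYP-D3(BJ)/def2-SVP in the gas phase stands at 11.6 kcal/mol above the minimum at the reactant end of the path; C5-N4 is 1.80 Å long (bond order 0.60), C2-N6 is 1.89 Å long (0.55). The point at 29% of that stretch is not the path's end: its energy stands 41.0 kcal/mol above the minimum at the product end of the path. The step as a whole carries a reaction energy of -29.4 kcal/mol in electronic energy between the minima at the two ends of the path at B3LYP-D3(BJ)/def2-SVP in the gas phase. On the same geometries the more reliable ωB97M-V/def2-TZVP gives this step a reaction energy of -34.5 kcal/mol.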